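Take this step and read it with me: `CO[C:7](=O)[C@:9]1(C)[CH:1]=[CH:2][CH:6]=[C:5]1Br>>CO[C:7](=O)[C@:5]1(Br)[C:9](C)=[CH:1][CH:2]=[CH:6]1`. The forecaster looked at these structures and pictured the ester group moving from one ring carbon to its neighbour. As drawn, from left to right, this step is a [1,5]-sigmatropic shift of an acyl group around a cyclopentadiene ring.

What can you read off the drawing? The ring has five carbons: C9, C1, C2, C6 and C5. In the reactant C9 is the saturated one, and it carries a methyl group and the ester carbon C7. C5 carries bromine and is drawn double to C6, and C1 is drawn double to C2. Which bonds change? C7-C9 breaks and C7-C5 forms. On the product side C5 is the saturated carbon, carrying bromine and the ester group, and C9 has its methyl group on a double bond to C1. So C9-C1 rises to a double bond, C6-C2 rises to a double bond, C5-C6 drops to a single bond and C2-C1 drops to a single bond.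

Now the height of the climb. The forecaster reasoned that a carbonyl carbon should suit this move because it could accept electron density from the ring into a low-lying orbital. That should give a lower climb than a methyl group would need. The forecaster argued that a carbon-carbon bond still had to be broken, and that this should cost energy. The forecaster judged that neither the methyl group on C9 nor the bromine on C5 should change that picture much. From this balance the forecaster inferred a figure for the barrier.

And the shape of the transition state? The forecaster reasoned that the product would lie close in energy to the reactant. The forecaster concluded that the transition state should be central, with C7 about equally far from C9 and C5. The forecaster pictured both as partial bonds at that point. It was expected that C7 would stand a shade closer to C9 because that bond should still be mostly intact.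

Now to the calculation. From here on, what follows is free energy (low modes after Grimme, 1 atm) at ωB97M-V/def2-TZVP on geometries from B3LYP-D3(BJ)/def2-SVP in the gas phase wherever nothing else is named, with each barrier counted from the reactant at its lowest located minimum. What does the climb cost? The calculation gives a 34.4 kcal/mol barrier in free energy (low modes after Grimme, 1 atm) above the reactant at its lowest located minimum at ωB97M-V/def2-TZVP//B3LYP-D3(BJ)/def2-SVP in the gas phase. The blind forecast of 27.0 kcal/mol for the barrier in free energy (low modes after Grimme, 1 atm) above the reactant at its lowest located minimum at ωB97M-V/def2-TZVP//B3LYP-D3(BJ)/def2-SVP in the gas phase was 7.4 kcal/mol too low. How many stages does the path have? The path has a single stage.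

Turn to the bond that breaks. Here you start from a C7-C9 distance of 1.54 Å at the reactant end of the path and arrive at a C7-C9 distance of 1.96 Å at the transition state. The forecast of 2.14 Å for C7-C9 was 0.18 Å too long.

Next, the bond that forms. Here you have a C7-C5 distance of 1.53 Å at the product end of the path and a C7-C5 distance of 1.94 Å at the transition state. The forecast of 2.18 Å for C7-C5 was 0.24 Å too long. C7-C5 at the transition state, 1.94 Å, and C7-C9, 1.96 Å, are about the same.

Lengths are one measure, and a second one needs a definition. By bond order is meant the Wiberg bond order in the IAO basis, by charge the IAO charge, at B3LYP-D3(BJ)/def2-SVP. The two reacting bonds show a C7-C5 bond order of 0.40 at the transition state and a C7-C9 bond order of 0.39. In the ring you find a C9-C1 bond order of 1.34 and a C6-C2 bond order of 1.44. Beside them stand a C5-C6 bond order of 1.34 and a C2-C1 bond order of 1.43.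

What does that come to for the two bonds that form and break? C7-C5 has made 42% of its change in bond order, and C7-C9 has made 58% of its change in bond order. On average the two forming and breaking bonds stand at 50% of their change in bond order. And the look of the transition state? The blind forecast that the transition state would be central holds: this is a central transition state.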